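`O=C/[CH:6]=[CH:1]/COC/[CH:9]=[CH:3]/[CH:4]=[CH2:5]`

Let us start at the board with the bonds. C5-C6 forms and C9-C1 forms. Inside the diene part, C5-C4 drops to a single bond and C3-C9 drops to a single bond, while C4-C3 between them rises to a double bond. On the other arm, C6-C1 drops to a single bond. We draw the whole step with its labels as `O=C/[CH:6]=[CH:1]/COC/[CH:9]=[CH:3]/[CH:4]=[CH2:5]>>O=C[C@@H:6]1[CH2:5][CH:4]=[CH:3][C@H:9]2COC[C@H:1]21`.

Now we read the chain. The open reactant `[CH2:5]=[CH:4]/[CH:3]=[CH:9]/COC/[CH:1]=[CH:6]/C=O` carries everything in one molecule. The diene runs C9, C3, C4, C5, with C5 as the free methylene end. The alkene C6-C1 bears the aldehyde group on C6. Between C1 and C9 we find a methylene, an ether oxygen and another methylene. This tether ties both reacting parts, so two rings close in the same step. In the drawn product `O=C[C@@H]1CC=C[C@H]2COC[C@@H]12` we count a six-membered carbon ring joined to a five-membered ring that holds the oxygen. In the calculation, the shape of the transition state is cis, with the aldehyde carbonyl group s-trans to the reacting C6-C1 double bond.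

The saddle point and the minima on both sides are optimised at B3LYP-D3(BJ)/def2-SVP in the gas phase. Every other level is a single point on those structures. For the bookkeeping we agree on this: unless something else is named, an energy here is an electronic energy at B3LYP-D3(BJ)/def2-SVP in the gas phase, and a barrier is counted from the reactant at its lowest located minimum.

What do we want to know? How high is the climb from the open chain to the saddle point? How does that number differ once we keep the structures and exchange the level?

We take the shifts before the barriers themselves. For the plain relative of the geometry's own level, in electronic energy in the gas phase, the change from B3LYP-D3(BJ)/def2-SVP to B3LYP/6-31G(d)//B3LYP-D3(BJ)/def2-SVP raises the barrier, counted from the reactant at its lowest located minimum, by 6.1 kcal/mol. Then, at the other end of our row of levels, in electronic energy in the gas phase, the change from B3LYP-D3(BJ)/def2-SVP to ωB97M-V/def2-TZVP//B3LYP-D3(BJ)/def2-SVP raises the barrier, counted from the reactant at its lowest located minimum, by 4.2 kcal/mol.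

Now we write the barriers side by side on the board: keeping the structures of the saddle point and of the minima on both sides as B3LYP-D3(BJ)/def2-SVP gave them, the barrier in electronic energy above the reactant at its lowest located minimum in the gas phase is 20.2 kcal/mol at B3LYP-D3(BJ)/def2-SVP, 26.4 kcal/mol at B3LYP/6-31G(d), 21.3 kcal/mol at M06-2X/6-31G(d) and 24.5 kcal/mol at ωB97M-V/def2-TZVP.

That leaves the other side of the step, from the open chain to the bicyclic product. At the geometry's own level the computed result is a reaction energy of -31.7 kcal/mol in electronic energy between the separate, relaxed molecules of the two sides at B3LYP-D3(BJ)/def2-SVP in the gas phase. Next on the board stands a reaction energy of -25.0 kcal/mol in electronic energy between the separate, relaxed molecules of the two sides at B3LYP/6-31G(d)//B3LYP-D3(BJ)/def2-SVP in the gas phase. After that we note a reaction energy of -38.6 kcal/mol in electronic energy between the separate, relaxed molecules of the two sides at M06-2X/6-31G(d)//B3LYP-D3(BJ)/def2-SVP in the gas phase. The row closes with a reaction energy of -35.9 kcal/mol in electronic energy between the separate, relaxed molecules of the two sides at ωB97M-V/def2-TZVP//B3LYP-D3(BJ)/def2-SVP in the gas phase.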